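Let us list the bonds we have to make and break, with the step written out beside them: `C[CH2:6][OH:4].CC(=O)N(C)C[C:3](C)=[O:9]>>C[CH:6]=[O:4].CC(=O)N(C)C[C@@H:3](C)[OH:9]`. H6-C3 and H4-O9 form; H6-C6 and O4-H4 break. On the left we have the alcohol `C[CH2:6][OH:4]`, where C6 carries a methyl group, H6 and O4, and O4 carries H4. Beside it stands `C[C:3](=[O:9])CN(C)C(C)=O`, where C3 carries a methyl group, a methylene group leading to the nitrogen, and O9 as its carbonyl oxygen. That nitrogen also bears a methyl group and an acetyl group, and we can leave those alone. H6 leaves C6 for C3 and H4 leaves O4 for O9, in the same step. C6-O4 rises to a double bond and C3-O9 drops to a single bond. On the right we write `CC=O` and `CC(=O)N(C)C[C@@H](C)O`. As drawn, from left to right, this step is an uncatalysed transfer of two hydrogens from an alcohol to a carbonyl group.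

The saddle point and the minima on both sides are optimised at B3LYP-D3(BJ)/def2-SVP, and every other level we write up is a single point on those structures. How high is this saddle point, and how far apart do the levels put it? We fix one convention for the board: unless the sentence names something else, read every energy as electronic energy at B3LYP-D3(BJ)/def2-SVP in the gas phase and every barrier as measured from the separated molecules.

We begin with the two levels whose names differ from the geometry's own in the basis set alone. Taking the left-hand entry on our list, going from B3LYP-D3(BJ)/def2-SVP to B3LYP-D3(BJ)/6-31G(d)//B3LYP-D3(BJ)/def2-SVP, in electronic energy in the gas phase, raises the barrier, counted from the separated molecules, by 3.5 kcal/mol. Next on that line of the board, going from B3LYP-D3(BJ)/def2-SVP to B3LYP-D3(BJ)/def2-TZVP//B3LYP-D3(BJ)/def2-SVP, in electronic energy in the gas phase, raises the barrier, counted from the separated molecules, by 6.0 kcal/mol. Now we keep the basis set of the geometry's own level and write down other functional names. With the next name, going from B3LYP-D3(BJ)/def2-SVP to PBE0-D3(BJ)/def2-SVP//B3LYP-D3(BJ)/def2-SVP, in electronic energy in the gas phase, lowers the barrier, counted from the separated molecules, by 1.9 kcal/mol. With the last name on our list, going from B3LYP-D3(BJ)/def2-SVP to ωB97X-D/def2-SVP//B3LYP-D3(BJ)/def2-SVP, in electronic energy in the gas phase, raises the barrier, counted from the separated molecules, by 3.6 kcal/mol.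

Those are the shifts; what are the barriers themselves? Written out in the same order, with the geometry's own level at the head, one set of structures, the saddle point and the minima on both sides as optimised at B3LYP-D3(BJ)/def2-SVP, gives a barrier in electronic energy above the separated molecules in the gas phase of 19.2 kcal/mol at B3LYP-D3(BJ)/def2-SVP, 22.7 kcal/mol at B3LYP-D3(BJ)/6-31G(d), 25.2 kcal/mol at B3LYP-D3(BJ)/def2-TZVP, 17.3 kcal/mol at PBE0-D3(BJ)/def2-SVP and 22.8 kcal/mol at ωB97X-D/def2-SVP.

Now we turn to the two ends of the path, with the alcohol and its carbonyl partner on one side and the two new molecules on the other. What energy lies between them at each level? At the head of the column stands a reaction energy of 0.2 kcal/mol in electronic energy between the separate, relaxed molecules of the two sides at B3LYP-D3(BJ)/def2-SVP in the gas phase. Beneath it we write a reaction energy of 0.5 kcal/mol in electronic energy between the separate, relaxed molecules of the two sides at B3LYP-D3(BJ)/6-31G(d)//B3LYP-D3(BJ)/def2-SVP in the gas phase. Then comes a reaction energy of 1.1 kcal/mol in electronic energy between the separate, relaxed molecules of the two sides at B3LYP-D3(BJ)/def2-TZVP//B3LYP-D3(BJ)/def2-SVP in the gas phase. The next line carries a reaction energy of 0.3 kcal/mol in electronic energy between the separate, relaxed molecules of the two sides at PBE0-D3(BJ)/def2-SVP//B3LYP-D3(BJ)/def2-SVP in the gas phase. The column closes with a reaction energy of 0.5 kcal/mol in electronic energy between the separate, relaxed molecules of the two sides at ωB97X-D/def2-SVP//B3LYP-D3(BJ)/def2-SVP in the gas phase.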